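Let us draw on the board what the forecaster saw: `Nc1ccn([C@H]2C[C@H](OCSc3ccccc3[S@@:5]([CH2:6][CH:4]=[CH2:1])=[O:3])[C@@H](CO)O2)c(=O)n1>>n1c(ccn(c1=O)[C@@H]1O[C@@H]([C@H](C1)OCSc1c([S:5][O:3][CH2:1][CH:4]=[CH2:6])cccc1)CO)N`

As drawn, the step is a [2,3]-sigmatropic shift of an allyl sulfoxide.

The forecaster thought that the sulfur-carbon bond of the reactant was weak, and that the sulfur-oxygen bond was polarised. The forecaster inferred that O3 should be a good internal nucleophile. It reasoned that the product should lie uphill because the strong sulfinyl linkage would be lost. The forecaster concluded that these points should fix the height of the barrier.

Now we turn to the transition state as the forecaster pictured it. The forecaster expected C6-S5 to stretch beyond its normal length. It reasoned that sulfur bonds were intrinsically long, and that this one should be substantially broken. The forecaster pictured a forming C1-O3 bond that should be long, in a loose arrangement with some ion-pair character.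

With those expectations on the board, we turn to the calculation. OrbMol v2 (a neural network potential) produced geometries and energies. The measure is gas-phase electronic energy, from the path's first minimum.

We ask how high the climb is. The calculation returns a barrier that comes to 23.8 kcal/mol. The blind guess of 21.0 kcal/mol for the barrier lay 2.8 kcal/mol too low. The path was followed from a single starting conformer.

Now we look at the bonds themselves. As drawn, C1-O3 forms and C6-S5 breaks. In the reactant, S5 carries O3, the aryl ring and the allyl group through C6, and the double bond lies at C1-C4. In the product, O3 is bonded to S5 and C1, the double bond lies at C4-C6, and S5-O3 has dropped from a double to a single bond. GFN2-xTB supplied the bond orders, of Wiberg's kind.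

We take the carbon-sulfur bond next. The reactant has C6-S5 of length 1.84 Å at the start of the path. At the saddle point we read a bond order of 0.33 for C6-S5 in the transition structure and C6-S5 at 2.46 Å in the transition state. For this stretched bond, the forecast of 2.35 Å for C6-S5 came out 0.11 Å too short.

Now the other bonds on the board. The sulfur-oxygen bond shows a bond order of 1.59 for S5-O3. Across the allyl carbons we see a bond order of 1.52 for C4-C6 beside a bond order of 1.43 for C1-C4.

Last comes the bond that forms. In the product we find C1-O3 of length 1.45 Å at the product end. The saddle point has a bond order of 0.35 for C1-O3 in the transition structure with a C1-O3 separation of 2.01 Å at the saddle. The guess of 2.10 Å for C1-O3 was 0.09 Å too long. The potential stands in for ωB97M-V in def2-TZVPD. To agree with DFT on like steps, the energy of the saddle point was lowered by three tenths of a kcal/mol.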